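`CCC[CH2:1][OH:8].c1coc([CH:9]=[O:3])n1`

Look at the two molecules first. What sits on C1? It carries the oxygen O8 with its hydrogen H8, the hydrogen H1 and a propyl chain. And on C9? This carbon is the aldehyde carbon, double-bonded to O3 and attached to a five-membered ring, at the ring carbon between the ring oxygen and the ring nitrogen. Now you can write the step down: `CCC[CH2:1][OH:8].c1coc([CH:9]=[O:3])n1>>CCC[CH:1]=[O:8].c1coc([CH2:9][OH:3])n1`.

As drawn, from left to right, this step is an uncatalysed transfer of two hydrogens from an alcohol to a carbonyl group.

Which bonds have to change? You can read that straight from the drawing. H1-C9 forms and H8-O3 forms, while H1-C1 and O8-H8 break. C1-O8 rises to a double bond and C9-O3 drops to a single bond.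

The saddle point and the minima on both sides were optimised at B3LYP-D3(BJ)/def2-SVP. The other three levels, PBE0-D3(BJ)/def2-SVP, PBE0-D3(BJ)/def2-TZVP and ωB97M-V/def2-TZVP, are single points on those structures. That leaves you with some open questions. How high is this barrier? And how far does its number differ from one level to the next?

Here the level is B3LYP-D3(BJ)/def2-SVP in the gas phase, energies are told in electronic energy and a barrier is measured from the separated molecules, save where something else is named.

Begin with a new functional on the same basis set. Here, in electronic energy in the gas phase, the change from B3LYP-D3(BJ)/def2-SVP to PBE0-D3(BJ)/def2-SVP//B3LYP-D3(BJ)/def2-SVP lowers the barrier, counted from the separated molecules, by 2.5 kcal/mol.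

What happens when you keep that functional and enlarge the basis set? As the calculation has it, in electronic energy in the gas phase, the change from B3LYP-D3(BJ)/def2-SVP to PBE0-D3(BJ)/def2-TZVP//B3LYP-D3(BJ)/def2-SVP raises the barrier, counted from the separated molecules, by 1.1 kcal/mol.

And with a third functional on that larger basis set? For this last case, in electronic energy in the gas phase, the change from B3LYP-D3(BJ)/def2-SVP to ωB97M-V/def2-TZVP//B3LYP-D3(BJ)/def2-SVP raises the barrier, counted from the separated molecules, by 8.0 kcal/mol.

Those are the shifts, so what are the barriers themselves? Taking the levels in the same order, keeping the structures of the saddle point and of the minima on both sides as B3LYP-D3(BJ)/def2-SVP gave them, the barrier in electronic energy above the separated molecules in the gas phase is 19.5 kcal/mol at B3LYP-D3(BJ)/def2-SVP, 17.0 kcal/mol at PBE0-D3(BJ)/def2-SVP, 20.6 kcal/mol at PBE0-D3(BJ)/def2-TZVP and 27.5 kcal/mol at ωB97M-V/def2-TZVP.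

Now turn to the two ends of the step. You start with a reaction energy of -2.3 kcal/mol between the separate, relaxed molecules of the two sides, in electronic energy at B3LYP-D3(BJ)/def2-SVP in the gas phase. Next comes a reaction energy of -3.3 kcal/mol between the separate, relaxed molecules of the two sides, in electronic energy at PBE0-D3(BJ)/def2-SVP//B3LYP-D3(BJ)/def2-SVP in the gas phase. The larger basis set gives a reaction energy of -3.3 kcal/mol between the separate, relaxed molecules of the two sides, in electronic energy at PBE0-D3(BJ)/def2-TZVP//B3LYP-D3(BJ)/def2-SVP in the gas phase. The third functional gives a reaction energy of -4.3 kcal/mol between the separate, relaxed molecules of the two sides, in electronic energy at ωB97M-V/def2-TZVP//B3LYP-D3(BJ)/def2-SVP in the gas phase.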